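Begin at the drawn reaction: `CO[c:3]1[cH:7][cH:9]o[cH:1]1.CCC[CH:6]=[O:5]>>CCC[C@H:6]1[C@H:9]2O[C@H:1]([C:3](OC)=[CH:7]2)[O:5]1`. The furan `CO[c:3]1[cH:7][cH:9]o[cH:1]1` carries a methoxy group on C3, and C3 stands next to C1, one of the two ring carbons that react. C1 and C9 each bear one hydrogen. The aldehyde partner here has a propyl group on its carbonyl carbon C6. Two bonds form, C9-C6 and C1-O5. C6-O5 drops to a single bond and C7-C3 rises to a double bond.

The second member replaces propyl with difluoromethyl, in the aldehyde `[O:5]=[CH:6]C(F)F`. Everything else in the drawing stays as it was. The varied group sits on C6 itself, an atom that gains a bond.

What should that change do to the barrier? The forecaster reasoned that the furan would donate electrons into the empty orbital of the carbonyl. It reasoned that the barrier would depend mainly on how electron-poor the aldehyde would be. The difluoromethyl group should withdraw electrons strongly and should make C6 a stronger electrophile. The propyl group should donate mildly and should leave the aldehyde a poorer partner. The forecaster concluded that the difluoromethyl member would have the lower barrier, and it expected a clear gap between the two.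

The level is ωB97M-V/def2-TZVP//B3LYP-D3(BJ)/def2-SVP in the gas phase, the energies are given in electronic energy and a barrier is counted from the separated molecules, unless something else is named. The blind forecast that the difluoromethyl member would have the lower barrier holds: the barrier in electronic energy above the separated molecules at ωB97M-V/def2-TZVP//B3LYP-D3(BJ)/def2-SVP in the gas phase for the propyl member, 26.2 kcal/mol, is higher than that for the difluoromethyl member, 17.3 kcal/mol. For the size of the difference, the blind forecast of 5.0 kcal/mol for the gap by which the difluoromethyl member would lie below the other, both barriers taken in electronic energy above the separated molecules at ωB97M-V/def2-TZVP//B3LYP-D3(BJ)/def2-SVP in the gas phase, came out 3.9 kcal/mol too small. In the calculation, the barrier in electronic energy above the separated molecules at ωB97M-V/def2-TZVP//B3LYP-D3(BJ)/def2-SVP in the gas phase of the propyl member lies 8.9 kcal/mol above that of the difluoromethyl member.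

What do the two transition states look like? Bond orders are Wiberg bond orders in the IAO basis, at B3LYP-D3(BJ)/def2-SVP. The varied group stands on C6. The bond to ask about next is C9-C6, and then C1-O5. Set side by side, the two members are about the same in the C9-C6 distance, the C1-O5 distance, the share of its change in bond order that C9-C6 has made and the share of its change in bond order that C1-O5 has made, all at the transition state. Taking each member alone, C9-C6 is further along than C1-O5 at the transition state of the propyl member, and C9-C6 is further along than C1-O5 at the transition state of the difluoromethyl member. As for the position along the path, the transition state is central in both members.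

Where does the step end? The path arrives at the bicyclic products, `CCC[C@@H]1O[C@@H]2O[C@H]1C=C2OC` for the propyl member and `COC1=C[C@@H]2O[C@H]1O[C@H]2C(F)F` for the difluoromethyl member. For the whole step, the reaction energy in electronic energy between the separate, relaxed molecules of the two sides at ωB97M-V/def2-TZVP//B3LYP-D3(BJ)/def2-SVP in the gas phase for the propyl member, -3.5 kcal/mol, is higher than that for the difluoromethyl member, -11.2 kcal/mol.

The pair of barriers also stands at the level of the geometries, where the barrier in electronic energy above the separated molecules at B3LYP-D3(BJ)/def2-SVP in the gas phase for the propyl member, 24.5 kcal/mol, is higher than that for the difluoromethyl member, 14.6 kcal/mol.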